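We put the reaction on the board, `C[C@@H:5]1[CH:7]=[C:4](c2ccccn2)[CH2:3][C:1](=O)[O:8]1>>C/[CH:5]=[CH:7]\[C:4](c1ccccn1)=[CH2:3].O=[C:1]=[O:8]`, and we read the groups on the reacting atoms. C5 carries a methyl group and the ring oxygen O8. C4 carries a pyridyl ring and a double bond to C7. C3 is a methylene group between C4 and the carbonyl carbon C1. The ring of the reactant has six atoms. As drawn, C3-C1 breaks and C5-O8 breaks. C3-C4 rises to a double bond, C7-C5 rises to a double bond, and O8-C1 rises to a double bond. C4-C7 drops to a single bond.

As drawn, from left to right, this step is a retro-hetero-Diels-Alder loss of carbon dioxide from a 3,6-dihydro-2-pyranone to a diene.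

The forecaster reasoned that the pyridyl ring on C4 would end up conjugated with the new diene. It expected that conjugation to stabilise the transition state and to reduce the barrier somewhat. The forecaster reasoned that forming carbon dioxide and a conjugated diene would make the electronic reaction energy clearly negative.

We need an energy now. The level is ωB97M-V/def2-TZVP//B3LYP-D3(BJ)/def2-SVP in the gas phase and the energies are given in electronic energy, unless something else is named; a barrier is counted from the reactant at its lowest located minimum. For the climb to the saddle point, the calculation gives a barrier of 48.0 kcal/mol in electronic energy above the reactant at its lowest located minimum at ωB97M-V/def2-TZVP//B3LYP-D3(BJ)/def2-SVP in the gas phase. The blind forecast of 30.0 kcal/mol for the barrier in electronic energy above the reactant at its lowest located minimum at ωB97M-V/def2-TZVP//B3LYP-D3(BJ)/def2-SVP in the gas phase came out 18.0 kcal/mol too low.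

Now we go through the kinds of energy on the board, one line each. With zero-point energy included, we write a barrier of 45.6 kcal/mol in electronic energy with zero-point energy above the reactant at its lowest located minimum at ωB97M-V/def2-TZVP//B3LYP-D3(BJ)/def2-SVP in the gas phase. We can also state this as a shift: going from electronic energy to electronic energy with zero-point energy at B3LYP-D3(BJ)/def2-SVP in the gas phase lowers the barrier, counted from the reactant at its lowest located minimum, by 2.4 kcal/mol.

The enthalpy of activation is the enthalpy of the saddle point minus that of the reactant, which means electronic energy plus zero-point energy, thermal energy and the pressure-volume term. Our next line is a barrier of 45.8 kcal/mol in enthalpy above the reactant at its lowest located minimum at ωB97M-V/def2-TZVP//B3LYP-D3(BJ)/def2-SVP in the gas phase. Written as a shift, going from electronic energy to enthalpy at B3LYP-D3(BJ)/def2-SVP in the gas phase lowers the barrier, counted from the reactant at its lowest located minimum, by 2.3 kcal/mol.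

Free energy comes next, with a barrier of 45.8 kcal/mol in free energy (harmonic, 1 atm) above the reactant at its lowest located minimum at ωB97M-V/def2-TZVP//B3LYP-D3(BJ)/def2-SVP in the gas phase. As a shift, going from electronic energy to free energy (harmonic, 1 atm) at B3LYP-D3(BJ)/def2-SVP in the gas phase lowers the barrier, counted from the reactant at its lowest located minimum, by 2.2 kcal/mol. The low modes get their own line, a barrier of 45.7 kcal/mol in free energy (low modes after Grimme, 1 atm) above the reactant at its lowest located minimum at ωB97M-V/def2-TZVP//B3LYP-D3(BJ)/def2-SVP in the gas phase. A change of standard state gives a barrier of 45.8 kcal/mol in free energy (harmonic, 1 M) above the reactant at its lowest located minimum at ωB97M-V/def2-TZVP//B3LYP-D3(BJ)/def2-SVP in the gas phase. Its partner on the board is a barrier of 45.7 kcal/mol in free energy (low modes after Grimme, 1 M) above the reactant at its lowest located minimum at ωB97M-V/def2-TZVP//B3LYP-D3(BJ)/def2-SVP in the gas phase.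

Where does the count start? Up to this line, every barrier starts from the reactant at its lowest located minimum. A second starting point gives a barrier of 48.1 kcal/mol in electronic energy above the minimum at the reactant end of the path at ωB97M-V/def2-TZVP//B3LYP-D3(BJ)/def2-SVP in the gas phase.

Where does the step lead? The path ends with a 4.7 kcal/mol reaction energy in electronic energy between the minima at the two ends of the path at ωB97M-V/def2-TZVP//B3LYP-D3(BJ)/def2-SVP in the gas phase. We also write a 4.2 kcal/mol reaction energy in electronic energy between the minima at the two ends of the path at B3LYP-D3(BJ)/def2-SVP in the gas phase. The separate molecules show a 7.8 kcal/mol reaction energy in electronic energy between the separate, relaxed molecules of the two sides at ωB97M-V/def2-TZVP//B3LYP-D3(BJ)/def2-SVP in the gas phase. The blind forecast of -15.0 kcal/mol for the reaction energy in electronic energy between the separate, relaxed molecules of the two sides at ωB97M-V/def2-TZVP//B3LYP-D3(BJ)/def2-SVP in the gas phase came out 22.8 kcal/mol too low.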